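A cyclopropyl group sits on the nitrogen of the nitrone, and an ethyl group and a formyl group sit on the two alkene carbons of its partner: `C1CC1[N+:6](=[CH2:7])[O-:1].CC/[CH:9]=[CH:2]/C=O>>CC[C@H:9]1[CH2:7][N:6](C2CC2)[O:1][C@@H:2]1C=O`. As drawn, from left to right, this step is a 1,3-dipolar cycloaddition of a nitrone to an alkene. The nitrone `C1CC1[N+:6](=[CH2:7])[O-:1]` has a three-atom chain as its reacting part. C7 is an unsubstituted methylene end, double-bonded to N6. N6 carries the formal positive charge and the cyclopropyl group, a three-membered carbocycle attached through one of its ring carbons. O1, singly bonded to N6, carries the formal negative charge. The alkene `CC/[CH:9]=[CH:2]/C=O` is an open-chain unsaturated aldehyde with its double bond drawn trans. C9 bears the ethyl group and one hydrogen; C2 bears the formyl group and one hydrogen, so a carbonyl group stands directly next to the reacting double bond. The formyl carbon and its oxygen carry no label and take part in no bond change. Two bonds form: C7-C9 joins the methylene end to the ethyl-bearing carbon, and O1-C2 joins the nitrone oxygen to the formyl-bearing carbon. C7-N6 drops to a single bond, and C9-C2 drops to a single bond. The product `CC[C@H:9]1[CH2:7][N:6](C2CC2)[O:1][C@@H:2]1C=O` is a neutral five-membered ring of three carbons, one nitrogen and one oxygen, in which the nitrogen bears the cyclopropyl group, C9 and C2 are stereocentres bearing the ethyl and formyl groups, and C7 is a ring methylene. The transition state is endo, with the formyl carbonyl group s-cis to the reacting C9-C2 double bond, and at that saddle point the reacting atoms form a ring of five atoms. The geometries come from B3LYP-D3(BJ)/def2-SVP; the barriers, electronic energies in the gas phase, count from the separated molecules. -8.4 kcal/mol: by so much this step's barrier moves from B3LYP/def2-SVP, 14.7 kcal/mol, to B3LYP-D3(BJ)/def2-SVP, 6.3 kcal/mol. Eight of ten of the 299 steps of its class computed alike show a move between -10.1 kcal/mol and -7.3 kcal/mol, with a median of -8.6 kcal/mol: this step lies inside that span. What to allow for on a next step of this class computed alike: 1.5 kcal/mol around the barrier at B3LYP/def2-SVP with the class's median added, as in eight of ten or more of these steps. On this step itself 14.7 kcal/mol with the median added gives 6.1 kcal/mol, 0.2 kcal/mol from the 6.3 kcal/mol at B3LYP-D3(BJ)/def2-SVP: within that allowance.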